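Shared by both paths: the same two starting molecules, the dipole `FC(F)[C:6]#[N+:9][S-:1]` and the aldehyde `C[CH:8]=[O:2]`. The dipole is a chain of C6, N9 and S1, with the difluoromethyl group on C6, a formal plus on N9 and a formal minus on S1. The aldehyde brings C8, which carries the methyl group, and O2. Each path adds the two ends of the dipole across the carbonyl group. Two bonds form on each path, and each product is a five-membered ring, neutral as drawn. C6-N9 is drawn triple in the dipole and double in both products, with N9 still between C6 and S1. C8-O2 drops to a single bond on both paths.

The fork is a matter of orientation. Does C8 go to the carbon end of the dipole or to the sulfur end? One way round is `FC(F)[C:6]#[N+:9][S-:1].C[CH:8]=[O:2]>>C[C@@H:8]1[C:6](C(F)F)=[N:9][S:1][O:2]1`: C6-C8 and S1-O2 form, and the product is `C[C@H:8]1[O:2][S:1][N:9]=[C:6]1C(F)F`, with S1 between N9 and O2 in the ring. The carbon to dipole carbon path: this way round is one of two ways in which these two partners could add; calculation alone does not settle which way such partners take in an experiment. The other way round is the carbon to dipole sulfur path, `FC(F)[C:6]#[N+:9][S-:1].C[CH:8]=[O:2]>>C[C@@H:8]1[S:1][N:9]=[C:6](C(F)F)[O:2]1`: C6-O2 and S1-C8 form, and the product is `C[C@H:8]1[O:2][C:6](C(F)F)=[N:9][S:1]1`, with C8 between S1 and O2 in the ring.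

A convention for these notes: by bond order is meant the Wiberg bond order in the IAO basis, by charge the IAO charge, at B3LYP-D3(BJ)/def2-SVP. Three things are open. How far has each new bond come at each transition state? How high is each barrier? And what differs between the two transition states in the charges on the reacting atoms?

Start with the carbon to dipole carbon path and its two new bonds: C6-C8 has made 43% of its change in bond order at the transition state of the carbon to dipole carbon path, and S1-O2 has made 31% of its change in bond order. Same question for the carbon to dipole sulfur path: C6-O2 has made 30% of its change in bond order at the transition state of the carbon to dipole sulfur path, and S1-C8 has made 35% of its change in bond order. As for the position along the path, the transition state is early in both paths.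

Next the energies. The level here is ωB97M-V/def2-TZVP//B3LYP-D3(BJ)/def2-SVP in the gas phase and the kind of energy electronic energy, save where another is named; a barrier is measured from the separated molecules. Setting the two paths side by side, going from the carbon to dipole carbon path to the carbon to dipole sulfur path lowers the barrier in electronic energy above the separated molecules at ωB97M-V/def2-TZVP//B3LYP-D3(BJ)/def2-SVP in the gas phase by 11.3 kcal/mol, from 14.6 kcal/mol to 3.3 kcal/mol. The carbon to dipole sulfur path is favoured over the carbon to dipole carbon path, of the paths computed. For comparison, the barrier in electronic energy above the separated molecules at B3LYP-D3(BJ)/def2-SVP in the gas phase on the carbon to dipole carbon path, 9.8 kcal/mol, is higher than that on the carbon to dipole sulfur path, 1.3 kcal/mol. On the product side, the reaction energy in electronic energy between the separate, relaxed molecules of the two sides at ωB97M-V/def2-TZVP//B3LYP-D3(BJ)/def2-SVP in the gas phase on the carbon to dipole sulfur path, -47.2 kcal/mol, is lower than that on the carbon to dipole carbon path, -34.8 kcal/mol.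

Now the atoms at the two transition states. At the sulfur end of the dipole, the charge on S1 at the transition state of the carbon to dipole sulfur path, 0.00 e, is more negative than that at the transition state of the carbon to dipole carbon path, 0.27 e. At the carbon end, the charge on C6 at the transition state of the carbon to dipole carbon path, 0.04 e, is more negative than that at the transition state of the carbon to dipole sulfur path, 0.18 e. For the carbonyl atoms, the calculation has O2 with a charge of -0.44 e at the transition state of the carbon to dipole carbon path and C8 with a charge of 0.17 e. The second pair of carbonyl atoms comes out as O2 with a charge of -0.42 e at the transition state of the carbon to dipole sulfur path and C8 with a charge of 0.20 e. Does the charge on S1 at the transition state go along with the barrier in this pair?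

In this pair the lower barrier in electronic energy above the separated molecules at ωB97M-V/def2-TZVP//B3LYP-D3(BJ)/def2-SVP in the gas phase goes with the more negative charge on S1 at the transition state.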